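I start with the drawn ring, `C[Si](C)(C)C[n:8]1[n:4][c:6](C)[o:9][c:5]1=O`. The ring has five atoms. Going round it I meet N8, N4, C6, O9 and C5, and then N8 again. C5 carries a carbonyl oxygen. C6 carries a methyl group. N8 carries the (trimethylsilyl)methyl group through its methylene carbon. The other ring, `C[c:6]1[n:4][n:8](-c2ccncc2)[c:5](=O)[o:9]1`, is the same except on N8, which carries a 4-pyridyl group through a ring carbon. That is the one change.

Now the step as drawn: `C[Si](C)(C)C[n:8]1[n:4][c:6](C)[o:9][c:5]1=O>>C[Si](C)(C)C[N-:8][N+:4]#[C:6]C.O=[C:5]=[O:9]`. C6-O9 breaks. N8-C5 breaks. Carbon dioxide leaves with C5 and O9. N8, N4 and C6 stay behind as a chain. C6-N4 is drawn as a triple bond on the right. N8 is drawn with a formal negative charge and N4 with a formal positive charge. So the changed group sits on a reacting atom, one that loses a bond. I commit to that and go on.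

The forecaster reasoned that whatever stabilizes the emerging dipole would pull the barrier down. The forecaster reasoned that a 4-pyridyl group on N8 could take up the density gathering on that nitrogen. The forecaster argued that the same ring would loosen N8-C5 in the reactant by competing with C5 for the nitrogen lone pair. The forecaster judged that the (trimethylsilyl)methyl group would offer much less help as a saturated mild donor. The forecaster expected the 4-pyridyl member to have the lower barrier, and it guessed a definite size for the gap.

Energies are given in electronic energy at ωB97M-V/def2-TZVP//B3LYP-D3(BJ)/def2-SVP in the gas phase, unless something else is named, and a barrier is counted from the reactant at its lowest located minimum. The blind forecast that the 4-pyridyl member would have the lower barrier holds: the barrier in electronic energy above the reactant at its lowest located minimum at ωB97M-V/def2-TZVP//B3LYP-D3(BJ)/def2-SVP in the gas phase for the (trimethylsilyl)methyl member, 60.7 kcal/mol, is higher than that for the 4-pyridyl member, 58.9 kcal/mol. As to the size of the difference, the blind forecast of 3.0 kcal/mol for the gap by which the 4-pyridyl member would lie below the other, both barriers taken in electronic energy above the reactant at its lowest located minimum at ωB97M-V/def2-TZVP//B3LYP-D3(BJ)/def2-SVP in the gas phase, came out 1.2 kcal/mol too large, which counts as a hit. In the calculation, the barrier in electronic energy above the reactant at its lowest located minimum at ωB97M-V/def2-TZVP//B3LYP-D3(BJ)/def2-SVP in the gas phase of the 4-pyridyl member lies 1.8 kcal/mol below that of the (trimethylsilyl)methyl member.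

Now I look at each transition state. Bond orders are Wiberg bond orders in the IAO basis, at B3LYP-D3(BJ)/def2-SVP. The group sits on N8. The bond to ask about next is N8-C5. How long is it? N8-C5 at the transition state of the (trimethylsilyl)methyl member, 1.66 Å, is shorter than that bond at the transition state of the 4-pyridyl member, 1.78 Å. How far has it come in bond order? The share of its change in bond order that N8-C5 has made at the transition state of the (trimethylsilyl)methyl member, 48%, is smaller than that at the transition state of the 4-pyridyl member, 55%.

I turn to the other breaking bond, C6-O9. How far has that one come? The share of its change in bond order that C6-O9 has made at the transition state of the (trimethylsilyl)methyl member, 90%, and that at the transition state of the 4-pyridyl member, 85%, are about the same. Inside each member I set the two bonds side by side. At the transition state of the (trimethylsilyl)methyl member, N8-C5 is less advanced than C6-O9. At the transition state of the 4-pyridyl member, N8-C5 is less advanced than C6-O9. The transition state is late in both members.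

Where does the step end? At the two separate molecules on the right of the drawn reaction. The reaction energy in electronic energy between the separate, relaxed molecules of the two sides at ωB97M-V/def2-TZVP//B3LYP-D3(BJ)/def2-SVP in the gas phase for the (trimethylsilyl)methyl member, 54.5 kcal/mol, is higher than that for the 4-pyridyl member, 47.6 kcal/mol.

Back to C6-O9 and its length. C6-O9 at the transition state of the 4-pyridyl member, 2.27 Å, is shorter than that bond at the transition state of the (trimethylsilyl)methyl member, 2.48 Å. Does the C6-O9 distance at the transition state go along with the barrier here? In this pair the lower barrier in electronic energy above the reactant at its lowest located minimum at ωB97M-V/def2-TZVP//B3LYP-D3(BJ)/def2-SVP in the gas phase goes with the shorter C6-O9 distance at the transition state.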